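Start with the groups, reading `CC(C)(C)O[C:6]1=[C:5](C)[CH2:7][N:1]=[N:3][CH2:4]1>>CC(C)(C)O[C:6]([C:5](C)=[CH2:7])=[CH2:4].[N:3]#[N:1]`: C6 carries a tert-butoxy group through its oxygen and C5 carries a methyl group, and these two carbons share the ring double bond. C4 and C7, the carbons that hold the nitrogens, are methylene groups with two hydrogens each; C4 is bonded to C6 and C7 to C5. As drawn, from left to right, this step is a retro-Diels-Alder loss of dinitrogen from a 3,6-dihydropyridazine to a diene. The reactant `C[C:5]1=[C:6](OC(C)(C)C)[CH2:4][N:3]=[N:1][CH2:7]1` is a six-membered ring, running C6, C5, C7, N1, N3, C4, with N1-N3 drawn as a double bond. The bonds that break are C4-N3 and C7-N1, which opens the ring at both methylene carbons and gives two molecules. N1-N3 rises to a triple bond in dinitrogen, `N#N`. On the carbon side, C4-C6 rises to a double bond, C5-C7 rises to a double bond, and C6-C5 drops to a single bond. The diene `[CH2:7]=[C:5](C)[C:6](=[CH2:4])OC(C)(C)C` is an open chain, with C4 and C7 as its methylene ends and C6 and C5 as its inner carbons. A solvent model enters by single points alone, on the geometries optimised in the gas phase; every barrier is taken from the reactant at its lowest located minimum; the level is B3LYP-D3(BJ)/def2-SVP throughout, and the kind of energy is electronic. This step's barrier stands at 11.1 kcal/mol in the gas phase and at 13.3 kcal/mol in a conductor-like polarizable continuum model of acetonitrile; the shift with the change of medium is +2.2 kcal/mol. In the class as counted, 345 steps, a median shift of +1.9 kcal/mol is found, and a span of +0.8 kcal/mol to +2.3 kcal/mol for eight of ten; this step belongs to those counted and lies within that span. With a further step of the class in view, to get the barrier in the conductor-like model of acetonitrile, add 1.9 kcal/mol to the one in the gas phase, the margin being 1.1 kcal/mol, the span's greatest distance from the median; the margin takes up the spread of the shift: how near a continuum model comes to a real solvent is another matter; more than half of the median shift is margin here (1.1 kcal/mol of 1.9 kcal/mol): the direction carries to a further step, the size much less so. Taking this step as the case, 11.1 kcal/mol plus 1.9 kcal/mol is 13.0 kcal/mol, beside 13.3 kcal/mol computed in the conductor-like model of acetonitrile; the gap, 0.3 kcal/mol, lies inside the margin; had nothing been added, 2.2 kcal/mol would lie between the two.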